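`CC(C)(C)[S@:4](=O)[O:7][CH2:1][CH:2]=[CH2:3]`

A: Five atoms make up the ring in which the bonds change: S4, O7, C1, C2 and C3. In the reactant they stand as an open chain, with S4 joined to O7, O7 to C1, C1 to C2 and C2 to C3. The side that closes the ring runs between C3 and S4. The step as drawn is `CC(C)(C)[S@:4](=O)[O:7][CH2:1][CH:2]=[CH2:3]>>CC(C)(C)[S@@:4](=O)([CH2:3][CH:2]=[CH2:1])=[O:7]`.

B: What do we call it?

A: As drawn, from left to right, this step is a [2,3] rearrangement of an allyl sulfinate to an allyl sulfone.

B: Read the structures with me, then. Which bonds must change?

A: C3-S4 forms and C1-O7 breaks. S4 keeps its tert-butyl group and its other oxygen on both sides of the arrow. On the left, C3 is the methylene end of the double bond, and C1 is the methylene carrying O7.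

B: And the remaining atoms of the ring?

A: On the right the double bond stands between C1 and C2, so C2-C1 rises to a double bond and C3-C2 drops to a single bond. O7 stays on S4, and O7-S4 rises to a double bond.

B: Open are the height of the barrier, the place of the transition state and the order in which the two drawn bonds move.

A: Energies are given in electronic energy at B3LYP-D3(BJ)/def2-SVP in the gas phase, unless something else is named, and a barrier is counted from the minimum at the reactant end of the path. By bond order is meant the Wiberg bond order in the IAO basis. The atoms to look at are C3, S4, C1 and O7: at 2% of the stretch of the path in which the bonds change the electronic energy at B3LYP-D3(BJ)/def2-SVP in the gas phase is 18.4 kcal/mol above the minimum at the reactant end of the path, with C3-S4 at 2.72 Å (bond order 0.04), C1-O7 at 1.53 Å (0.87).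

B: Do C3-S4 and C1-O7 change together or one after the other?

A: Along the path C1-O7 changes before C3-S4.

B: At which points of the stretch does each reach the middle of its change?

A: C1-O7 reaches half of its change at 29% of the stretch of the path in which the bonds change, and C3-S4 reaches half of its change at 56% of that stretch.

B: Where does the transition state lie?

A: The transition state comes at 36% of that stretch.

B: How high does it stand?

A: The path has a barrier in electronic energy above the minimum at the reactant end of the path at B3LYP-D3(BJ)/def2-SVP in the gas phase that comes to 34.1 kcal/mol. Beside it stands a barrier in electronic energy above the minimum at the reactant end of the path at ωB97M-V/def2-TZVP//B3LYP-D3(BJ)/def2-SVP in the gas phase that comes to 35.1 kcal/mol.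

B: Which of C3-S4 and C1-O7 has come further there?

A: C1-O7 is further along than C3-S4 at the transition state.

B: And how far have the two come on average, counted in bond order?

A: The two forming and breaking bonds have made 46% of their change in bond order at the transition state, on average: by that measure (under 40% early, over 60% late) it is central; where it lies on the way, in per cent of the stretch, is another measure.

B: Put the two bonds side by side at that saddle point, with its energy.

A: For C3, S4, C1 and O7, at 36% of the stretch of the path in which the bonds change the electronic energy at B3LYP-D3(BJ)/def2-SVP in the gas phase is 34.1 kcal/mol above the minimum at the reactant end of the path, with C3-S4 at 2.55 Å (bond order 0.22), C1-O7 at 2.06 Å (0.37). The point at 36% of that stretch is not the path's end: its energy stands 30.9 kcal/mol above the minimum at the product end of the path. The step has a reaction energy in electronic energy between the minima at the two ends of the path at B3LYP-D3(BJ)/def2-SVP in the gas phase that comes to 3.2 kcal/mol. A basis as small as def2-SVP describes oxidised sulfur poorly. B3LYP-D3(BJ)/def2-SVP puts this step's reaction energy too high: on the same geometries ωB97M-V/def2-TZVP gives -11.1 kcal/mol. In electronic energy the step is therefore downhill, not uphill.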